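`C1[N:3](CC[C@@H](O)COc2c(cccc2)-c2ccccc2)CCC(=N)C1.Fc1ccc(cc1)[CH2:2][Br:6]`

A: Two bonds to track: N3-C2 and C2-Br6, in `C1[N:3](CC[C@@H](O)COc2c(cccc2)-c2ccccc2)CCC(=N)C1.Fc1ccc(cc1)[CH2:2][Br:6]>>Fc1ccc(cc1)[CH2:2][N+:3]1(CC[C@@H](O)COc2ccccc2-c2ccccc2)CCC(CC1)=N.[Br-:6]`. N3-C2 forms and C2-Br6 breaks.

B: What kind of step is that?

A: The change drawn is a substitution of halide by a tertiary amine.

B: What sits on the reacting atoms?

A: The substrate carries a six-membered ring. N3 is the nitrogen of that ring, bonded to two ring carbons and to a chain. The chain runs through two methylene groups to a carbon bearing a hydroxyl group, then through another methylene group to an ether oxygen on a biphenyl unit. C2 is a methylene carbon, bonded to Br6 and to a benzene ring with fluorine para to it.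

B: And the product side?

A: N3 has four carbon neighbours and a formal positive charge, and Br6 stands alone as bromide.

B: How long is C2-Br6 in the reactant?

A: The computed reactant has a C2-Br6 separation of 1.96 Å at the reactant end.

B: And at the saddle point?

A: The computed structure shows N3-C2 at 2.04 Å and C2-Br6 at 2.58 Å in the transition structure. One convention for what comes next: GFN2-xTB supplied charges and Wiberg bond orders.

B: Then what bond orders do these two bonds have there?

A: The calculation gives N3-C2 with a bond order of 0.31 at the saddle, and C2-Br6 with a bond order of 0.47.

B: Which partner gives electrons?

A: The substrate has given up charge at the transition state, and the fluorobenzyl bromide has taken up charge at the saddle point.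

B: What does the new bond measure in the product?

A: The product structure has N3-C2 measuring 1.53 Å in the path's last minimum.

B: How high is the climb to the saddle point?

A: For that, energies are gas-phase electronic energy, measured from the complex of both partners, except where stated. Both geometries and energies were computed with OrbMol v2, which is a neural network potential.

B: And the figure?

A: The step comes out with a barrier of 23.3 kcal/mol. The path was followed from one initial conformer. The potential was trained to match ωB97M-V with def2-TZVPD.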